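Student: How high does the barrier come out when carbon monoxide pushes itself into the amide bond of this compound, and how near did a forecast from the bare structures come?

Begin with what the forecaster could see, and what not. It had the drawn structures, the list of bonds that change, and the level and medium in which the answer would be counted. It had no number from the calculation. The reaction is `[C-:1]#[O+:7].C=C[C:8](=O)[N:3](C)O>>C=C[C:8](=O)[C:1](=[O:7])[N:3](C)O`, and partner A is `[C-:1]#[O+:7]`, which bears C1 and O7, and partner B is `C=C[C:8](=O)[N:3](C)O`, which bears N3 and C8. As drawn, C8-C1 forms, N3-C1 forms, and N3-C8 breaks. The atoms C8, C1 and N3 make up a ring of three at the transition state, and O7 hangs on C1 outside that ring. No metal, acid or base is drawn anywhere, and the vinyl group on C8 and the methyl and hydroxyl groups on N3 stand the same on both sides of the arrow.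

Now the reasoning. The forecaster thought that the monoxide carbon could act as nucleophile toward the acyl carbon and also as acceptor for the departing nitrogen. The forecaster argued that the amide bond would be strengthened by delocalisation of the nitrogen lone pair into the carbonyl group. It reasoned that the hydroxyl group on nitrogen would pull some of that density away, but it thought that the nitrogen would stay a poor leaving group. The forecaster judged that the conjugation with the vinyl group would have to be given up at a tetrahedral transition state. A poor nucleophile and a strong polar bond to cut should make the exchange very costly, the forecaster concluded. For the geometry, the forecaster expected the new bond to the acyl carbon to be the one that advances, since it thought that the nucleophilic attack would drive the process. It expected that bond to be somewhat stretched beyond a single bond, and it expected the amide bond to be stretched but still in place. The forecaster pictured bond making and bond breaking as both partly done between two open-chain minima of like character, so it guessed a central transition state.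

Then the optimised saddle point, starting with the geometry. The new bond to the acyl carbon appears with C8-C1 measuring 1.62 Å at the transition state, against C8-C1 measuring 1.54 Å at the product end of the path. On this distance, the blind forecast of 1.78 Å for C8-C1 at the transition state is 0.16 Å longer than the calculated value. The amide bond starts with N3-C8 measuring 1.36 Å at the reactant end of the path, and the saddle point has N3-C8 measuring 1.62 Å at the transition state. The forecast of 1.90 Å for N3-C8 is 0.28 Å longer than the calculated value. The third side of the ring joins the nitrogen to the monoxide carbon, and N3-C1 at the transition state, 1.87 Å, is longer than N3-C8, 1.62 Å.

Lengths alone do not tell how far each bond has come, and for that one turns to bond orders; the bond orders are of Wiberg's kind, in the IAO basis and the charges are IAO charges, at B3LYP-D3(BJ)/def2-SVP. By that count, C8-C1 has made 79% of its change in bond order at the transition state, while N3-C1 has made 36% of its change in bond order. For the amide bond, N3-C8 has made 45% of its change in bond order. The carbon-oxygen bond outside the ring carries a bond order of 2.19 for C1-O7. Across the ring, the three forming and breaking bonds have made 53% of their change in bond order on average. As for where the saddle point lies along the path, the blind forecast that the transition state would be central holds: the saddle point is central.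

A word on electrons moving between the two molecules: partner A has given up 0.14 e of charge at the transition state.

Your question about the height comes at the end, and it needs a convention: unless something else is named, an energy here is an electronic energy at ωB97M-V/def2-TZVP on geometries from B3LYP-D3(BJ)/def2-SVP in the gas phase, and a barrier is counted from the complex of the two partners. The two ends of the path are separated by a reaction energy of 1.8 kcal/mol in electronic energy between the minima at the two ends of the path at ωB97M-V/def2-TZVP//B3LYP-D3(BJ)/def2-SVP in the gas phase. The climb to the three-membered ring comes out as a barrier of 58.0 kcal/mol in electronic energy above the complex of the two partners at ωB97M-V/def2-TZVP//B3LYP-D3(BJ)/def2-SVP in the gas phase. Set against that figure, the blind forecast of 52.0 kcal/mol for the barrier in electronic energy above the complex of the two partners at ωB97M-V/def2-TZVP//B3LYP-D3(BJ)/def2-SVP in the gas phase lies 6.0 kcal/mol under the calculated value.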